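A forecaster's opening thought goes to the step as drawn, `Cl/[CH:4]=[CH:9]/[CH:2]=[CH2:1].CC[C:6](C=O)=[CH2:8]>>CC[C@:6]1(C=O)[C@H:4](Cl)[CH:9]=[CH:2][CH2:1][CH2:8]1`. As drawn, from left to right, this step is a Diels-Alder reaction. Partner A is `[CH2:1]=[CH:2]/[CH:9]=[CH:4]/Cl`, which bears C1, C2, C4 and C9, and partner B is `[CH2:8]=[C:6](C=O)CC`, which bears C6 and C8. The drawing can be read directly. C4 carries the chlorine at one end of the chain of partner A, and C1 is a methylene end at the other. C6 carries the formyl and ethyl groups as well as its double bond to C8, a methylene end. Two bonds form, C1-C8 and C4-C6, and they close a six-membered ring. C2-C9 rises to a double bond, and each of C1-C2, C9-C4 and C8-C6 drops to a single bond. The product keeps the chlorine on C4 and both groups on C6.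

The forecaster reasoned that the two ends of this system were very different. The chlorine was expected to push electron density toward C1 by lone-pair donation, and C4 was expected to be encumbered by the halogen. The forecaster judged C6 to be the encumbered carbon of its partner, and mistook it for the electron-poor one, which in this enal is the β carbon, C8. C1 and C8 should pair naturally as the two open ends, and that bond should be well on its way at the transition state, with a short distance. C4-C6 was expected to trail and to stay long, because the substituents at its two carbons should repel each other and the orbital coefficient at C6 should be the smaller one. The barrier was expected to suffer on three counts: partner A would have to take up the shape for ring closure, the ethyl group would hinder approach at C6, and the chlorine would add further trouble at the trailing bond. The forecaster concluded that a transition state with one bond still long and the ring far from closed would sit early on the path.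

The calculation takes up these questions in turn, from the energy to the geometry and then to the bonds. The setting, unless another is named: electronic energy, ωB97M-V/def2-TZVP//B3LYP-D3(BJ)/def2-SVP, the gas phase, with a barrier measured from the separated molecules. The climb from the two partners to the saddle point comes out as a barrier of 18.7 kcal/mol above the separated molecules, in electronic energy at ωB97M-V/def2-TZVP//B3LYP-D3(BJ)/def2-SVP in the gas phase. The blind forecast of 21.5 kcal/mol for the barrier in electronic energy above the separated molecules at ωB97M-V/def2-TZVP//B3LYP-D3(BJ)/def2-SVP in the gas phase came out 2.8 kcal/mol too high. Across the whole step the calculation has a reaction energy that comes to -43.2 kcal/mol between the separate, relaxed molecules of the two sides, in electronic energy at ωB97M-V/def2-TZVP//B3LYP-D3(BJ)/def2-SVP in the gas phase.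

The saddle point carries a single imaginary frequency of 451i cm-1, and the path has a single stage. Its geometry is the next question. The optimised structure has C1-C8 measuring 2.03 Å at the transition state. The forecast of 2.10 Å for C1-C8 came out 0.07 Å too long, which counts as a hit. The same structure has C4-C6 measuring 2.65 Å. The forecast of 2.58 Å for C4-C6 came out 0.07 Å too short, which counts as a hit. In the product the pair appears as C1-C8 measuring 1.54 Å at the product end of the path and C4-C6 measuring 1.57 Å. C1-C8 makes up 85% of the stretching of the two forming bonds in the imaginary mode, and C4-C6 makes up 15% of the stretching of the two forming bonds in the imaginary mode.

The frontier orbitals of the separate molecules come next. Of the two possible pairings, the gap from the HOMO of partner A to the LUMO of partner B at B3LYP-D3(BJ)/def2-SVP, 4.6 eV, is smaller than the gap from the HOMO of partner B to the LUMO of partner A at B3LYP-D3(BJ)/def2-SVP, 5.8 eV. The bond orders are of Wiberg's kind, in the IAO basis and the charges are IAO charges, at B3LYP-D3(BJ)/def2-SVP. On charge, partner A has given up 0.10 e of charge at the transition state, and partner B has taken up 0.10 e of charge at the transition state.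

What remains is the state of the bonds themselves. The saddle point shows C1-C8 with a bond order of 0.48 at the transition state and C4-C6 with a bond order of 0.19. Within partner A the calculation has C2-C9 with a bond order of 1.35, C1-C2 with a bond order of 1.43 and C9-C4 with a bond order of 1.55. Partner B contributes C8-C6 with a bond order of 1.41. C1-C8 has made 48% of its change in bond order, and C4-C6 has made 20% of its change in bond order. The two forming bonds have made 34% of their change in bond order on average, with a synchronicity of 0.59 at the transition state. Along the path C1-C8 changes before C4-C6. The blind forecast that the transition state would be early holds: this is an early transition state.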